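As drawn, the diazo compound `CC[C:3](C)=[N+:9]=[N-:5]` carries an ethyl and a methyl group on C3, which is doubly bonded to the central nitrogen N9; the terminal nitrogen N5 bears the formal negative charge and N9 the positive one. Its partner, `C[Se][CH:7]=[CH2:6]`, is a vinyl selenide: the methylseleno group sits on C7, while C6 is an unsubstituted methylene end. In the product `CC[C@@:3]1(C)[N:9]=[N:5][C@H:7]([Se]C)[CH2:6]1` the two molecules are joined through two new bonds. C3-C6 forms, and N5-C7 forms. C3-N9 drops to a single bond, and C6-C7 drops to a single bond. The selenium substituent thus ends up on the carbon next to the azo unit, and the carbon that holds ethyl and methyl becomes a stereocentre, as does C7. At the saddle point the reacting atoms C3, N9, N5, C7 and C6 form a ring of five atoms.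

The structures say which bonds change; they do not say what the step costs. How high is the barrier, and how far does the number depend on the level at which the energy is evaluated? For the energies that follow, the level is B3LYP-D3(BJ)/def2-SVP in the gas phase and the energies are given in electronic energy, unless something else is named; a barrier is counted from the separated molecules. The saddle point and the minima on both sides were optimised at this level, and every other level enters as a single point on those geometries.

The shifts come ahead of the barriers themselves. Starting with the other hybrid in a basis set of double-zeta size, in electronic energy in the gas phase, the change from B3LYP-D3(BJ)/def2-SVP to M06-2X/6-31G(d)//B3LYP-D3(BJ)/def2-SVP raises the barrier, counted from the separated molecules, by 1.2 kcal/mol. With the basis set of the geometry level retained, in electronic energy in the gas phase, the change from B3LYP-D3(BJ)/def2-SVP to PBE0-D3(BJ)/def2-SVP//B3LYP-D3(BJ)/def2-SVP moves the barrier, counted from the separated molecules, by 0.5 kcal/mol, which counts as about the same. For the triple-zeta basis set, in electronic energy in the gas phase, the change from B3LYP-D3(BJ)/def2-SVP to PBE0-D3(BJ)/def2-TZVP//B3LYP-D3(BJ)/def2-SVP raises the barrier, counted from the separated molecules, by 1.4 kcal/mol. Finally, in electronic energy in the gas phase, the change from B3LYP-D3(BJ)/def2-SVP to ωB97M-V/def2-TZVP//B3LYP-D3(BJ)/def2-SVP raises the barrier, counted from the separated molecules, by 3.3 kcal/mol.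

What this case shows is confined to these levels and this one saddle point. As for the barriers, on the geometries optimised at B3LYP-D3(BJ)/def2-SVP, the saddle point's and those of the minima on both sides, the barrier in electronic energy above the separated molecules in the gas phase comes to 8.2 kcal/mol at B3LYP-D3(BJ)/def2-SVP, 9.4 kcal/mol at M06-2X/6-31G(d), 7.7 kcal/mol at PBE0-D3(BJ)/def2-SVP, 9.6 kcal/mol at PBE0-D3(BJ)/def2-TZVP and 11.5 kcal/mol at ωB97M-V/def2-TZVP.

The other open question is the energy of the ring closure as a whole. The level of the geometries yields a reaction energy in electronic energy between the separate, relaxed molecules of the two sides at B3LYP-D3(BJ)/def2-SVP in the gas phase that comes to -37.0 kcal/mol. The single points then provide a reaction energy in electronic energy between the separate, relaxed molecules of the two sides at M06-2X/6-31G(d)//B3LYP-D3(BJ)/def2-SVP in the gas phase that comes to -46.2 kcal/mol. Next stands a reaction energy in electronic energy between the separate, relaxed molecules of the two sides at PBE0-D3(BJ)/def2-SVP//B3LYP-D3(BJ)/def2-SVP in the gas phase that comes to -44.8 kcal/mol. With the triple-zeta basis set the calculation has a reaction energy in electronic energy between the separate, relaxed molecules of the two sides at PBE0-D3(BJ)/def2-TZVP//B3LYP-D3(BJ)/def2-SVP in the gas phase that comes to -42.2 kcal/mol. The series closes with a reaction energy in electronic energy between the separate, relaxed molecules of the two sides at ωB97M-V/def2-TZVP//B3LYP-D3(BJ)/def2-SVP in the gas phase that comes to -43.4 kcal/mol.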